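Bonds to make and break, by atom label, start from this drawing: `[CH:7]#[N+:6][S-:3].N#CC[N:9]=[CH2:5]>>N#CC[N:9]1[CH:7]=[N:6][S:3][CH2:5]1`. As drawn, from left to right, this step is a 1,3-dipolar cycloaddition of a nitrile sulfide to an imine. Two bonds form on the product side, C7-N9 and S3-C5. No bond breaks outright: C7-N6 drops to a double bond, and N9-C5 drops to a single bond. On the left, the nitrile sulfide is a chain of three heavy atoms. C7 carries one hydrogen and a triple bond to N6, N6 has the formal plus charge, and S3, at the end of the chain, has the formal minus charge and nothing else attached. The imine has a methylene end at C5, which carries two hydrogens and is double-bonded to N9, and N9 carries a cyanomethyl group. On the right stands one neutral molecule, a five-membered ring running N9, C7, N6, S3, C5 and back to N9, with the cyanomethyl group on N9 as its one substituent beyond hydrogen. Both levels are run on one set of geometries, from B3LYP-D3(BJ)/def2-SVP; the energies are electronic, in the gas phase; by reaction energy is meant the difference between the separate, relaxed molecules of the two sides. The reaction energy of this step is -46.4 kcal/mol at B3LYP-D3(BJ)/def2-SVP, -42.9 kcal/mol at B3LYP-D3(BJ)/def2-TZVP, a shift of +3.5 kcal/mol. Among the 69 steps counted for this class, the median shift is +5.1 kcal/mol, with eight of ten between +3.6 kcal/mol and +6.6 kcal/mol; among those counted, this step lies under that span. On a further step of the class, add 5.1 kcal/mol to its reaction energy at B3LYP-D3(BJ)/def2-SVP to estimate the one at B3LYP-D3(BJ)/def2-TZVP, allowing 1.5 kcal/mol, that span's farthest reach from its median; it is the shift's spread that the margin measures: how near either level comes to the true value is another matter. This step by the rule: -46.4 kcal/mol plus 5.1 kcal/mol comes to -41.3 kcal/mol, where B3LYP-D3(BJ)/def2-TZVP gives -42.9 kcal/mol; the difference, 1.6 kcal/mol, is outside the margin.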